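As drawn in `N#Cc1cccc([C:6]#[N+:7][CH2-:3])c1.Fc1cc(F)cc([C:5]#[N:8])c1>>N#Cc1cccc([C:6]2=[N:7][CH2:3][N:8]=[C:5]2c2cc(F)cc(F)c2)c1`, a substituted phenyl ring stands on each of the carbons C6 and C5, and the third carbon in play, C3, carries two hydrogens. As drawn, from left to right, this step is a 1,3-dipolar cycloaddition of a nitrile ylide to a cyano group. The nitrile ylide `[CH2-:3][N+:7]#[C:6]c1cccc(C#N)c1` is a chain of three atoms, C6, N7 and C3. N7 bears a formal positive charge and a triple bond to C6, and the methylene end C3 bears a formal negative charge and a single bond to N7. The phenyl ring on C6 carries a second cyano group meta to C6. The partner `[N:8]#[C:5]c1cc(F)cc(F)c1` brings the cyano group of C5 and N8, uncharged and drawn as a triple bond, and its phenyl ring carries two fluorine atoms, both meta to C5. Two bonds form, both between the two molecules. C6-C5 forms between the two carbons that bear phenyl rings, and C3-N8 forms between the methylene end and the cyano nitrogen. What is new in `N#Cc1cccc([C:6]2=[N:7][CH2:3][N:8]=[C:5]2c2cc(F)cc(F)c2)c1` is a five-membered ring of C6, N7, C3, N8 and C5, with double bonds from C6 to N7 and from C5 to N8; C3 stands as a methylene group between the two ring nitrogens, and the formal charges are gone. Counted from the separated molecules: electronic energies, gas phase, geometries from B3LYP-D3(BJ)/def2-SVP throughout. The barrier of this step: 2.8 kcal/mol at B3LYP-D3(BJ)/def2-SVP; 6.0 kcal/mol at ωB97M-V/def2-TZVP; the move, +3.2 kcal/mol. The class's own record, 34 steps computed alike: a median move of +2.5 kcal/mol, eight of ten from +1.9 kcal/mol to +3.0 kcal/mol: this step lies over the upper end of that span. Take the barrier at B3LYP-D3(BJ)/def2-SVP of a next step computed alike and add the median of its class; the barrier at ωB97M-V/def2-TZVP should lie within 0.6 kcal/mol of that: for eight of ten or more of the counted steps the allowance was enough. Before anything is added, this step's two barriers stand 3.2 kcal/mol apart; the sum with the median is 5.3 kcal/mol, 0.7 kcal/mol the distance left: outside the allowance. The 34 steps counted include this step.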